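Exam question: what happens, bond by bond, when the two partners of `CC/[CH:8]=[N+:9](\C)[CH2-:5].COC(=O)C[C:3]#[CH:4]>>CC[C@@H:8]1[N:9](C)[CH2:5][C:3](CC(=O)OC)=[CH:4]1` react, and how high is the barrier on the way?

The ring of reacting atoms has five members: C8, N9, C5, C3 and C4. On one side stands `CC/[CH:8]=[N+:9](\C)[CH2-:5]`. Here C8 carries the ethyl group and a hydrogen and is doubly bonded to N9, N9 carries the methyl group and a formal positive charge, and C5 is a methylene end with a formal negative charge, singly bonded to N9. On the other side stands `COC(=O)C[C:3]#[CH:4]`. Here C3 and C4 are joined by a triple bond, C4 carries a hydrogen, and C3 carries a methylene group that leads on to the ester group. As drawn, from left to right, this step is a 1,3-dipolar cycloaddition of an azomethine ylide to an alkyne.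

Two bonds form, C8-C4 and C5-C3. C8-N9 drops to a single bond. C4-C3, a triple bond in the alkyne, is a double bond in the drawn product, `CC[C@@H:8]1[N:9](C)[CH2:5][C:3](CC(=O)OC)=[CH:4]1`. Read around that ring, N9 keeps its methyl group and is joined to C5 and C8, while C3 keeps the side chain with the ester group. C8 now carries four different groups, and the product is drawn with no formal charges.

The path can now be followed from the reactant end to the product end. Unless something else is named, barriers are counted from the complex of the two partners and given in electronic energy, in the gas phase, at B3LYP-D3(BJ)/def2-SVP. By bond order is meant the Wiberg bond order in the IAO basis. The path runs in one stage.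

Where on the path does the transition state lie? The transition state comes at 19% of the stretch of the path in which the bonds change.

The bonds to look at are C8-C4 and C5-C3. The point at 19% of the stretch of the path in which the bonds change has an electronic energy at B3LYP-D3(BJ)/def2-SVP in the gas phase of 1.6 kcal/mol above the complex of the two partners, with 2.51 Å for C8-C4 (bond order 0.18), 2.59 Å for C5-C3 (0.17).

How high is the barrier? The calculation gives a barrier that comes to 1.6 kcal/mol in electronic energy above the complex of the two partners at B3LYP-D3(BJ)/def2-SVP in the gas phase, and beside it stands a barrier that comes to 2.2 kcal/mol in electronic energy above the complex of the two partners at ωB97M-V/def2-TZVP//B3LYP-D3(BJ)/def2-SVP in the gas phase.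

How far have the two forming bonds come at the transition state? Early or late is judged here by the bond orders: on average the two forming bonds have come 15% of their way at the transition state (early under 40%, late over 60%), which makes it early; the place on the way, in per cent of the stretch, is a second measure.

The atoms to watch at the next point are again C8 and C4, and C5 and C3. The point at 75% of the stretch of the path in which the bonds change has an electronic energy at B3LYP-D3(BJ)/def2-SVP in the gas phase of 35.0 kcal/mol below the complex of the two partners, with 1.93 Å for C8-C4 (bond order 0.79), 1.87 Å for C5-C3 (0.81).

From the point at 75% of that stretch the energy has 42.7 kcal/mol yet to fall to the minimum at the product end of the path. In the calculation the step has a -77.7 kcal/mol reaction energy in electronic energy between the minima at the two ends of the path at B3LYP-D3(BJ)/def2-SVP in the gas phase.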